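Start with what sits on the reacting atoms. In `COC(=O)C[N+:4](=[CH2:1])[O-:6]`, N4 carries O6, C1 and a methylene linker that runs to a methyl ester group, while C1 is a bare methylene end. In `CN(C)[C:3]#[N:5]`, C3 carries a dimethylamino group and N5 is the open end of the cyano group, with nothing else on it. The whole step as drawn: `COC(=O)C[N+:4](=[CH2:1])[O-:6].CN(C)[C:3]#[N:5]>>COC(=O)C[N:4]1[CH2:1][N:5]=[C:3](N(C)C)[O:6]1`. Reading the two sides against each other, C1-N5 and O6-C3 are the new bonds. C1-N4 drops to a single bond. N5-C3 is drawn triple on the left and double on the right. The product holds a five-membered ring of N4, C1, N5, C3 and O6, with the ester arm still on N4 and the dimethylamino group still on C3.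

The step drawn here, read from left to right, is a 1,3-dipolar cycloaddition of a nitrone to a cyano group.

Note to self on where the structures come from: the saddle point and the minima on both sides were optimised at B3LYP-D3(BJ)/def2-SVP, and every other level below is a single point on those structures. At the saddle point the reacting atoms form a ring of five atoms. Open questions for later me: how high is the barrier at the level of the optimisation, and how much energy does the step release? Then, on the same structures, what does each other level give, and how far does its barrier sit from the one at the level of the optimisation?

The setting, unless another is named: electronic energy, B3LYP-D3(BJ)/def2-SVP, the gas phase, with a barrier measured from the separated molecules.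

Start from the optimisation level. The saddle point there lies at a 2.0 kcal/mol barrier at B3LYP-D3(BJ)/def2-SVP in the gas phase, in electronic energy, above the separated molecules. For the two ends of the step, the calculation has a -41.4 kcal/mol reaction energy at B3LYP-D3(BJ)/def2-SVP in the gas phase, in electronic energy, between the separate, relaxed molecules of the two sides.

Next on my list, on the same geometries, the calculation yields a 10.8 kcal/mol barrier at B3LYP/def2-SVP//B3LYP-D3(BJ)/def2-SVP in the gas phase, in electronic energy, above the separated molecules. From B3LYP-D3(BJ)/def2-SVP to B3LYP/def2-SVP//B3LYP-D3(BJ)/def2-SVP the barrier, counted from the separated molecules, rises by 8.8 kcal/mol; both barriers are in electronic energy in the gas phase. The two ends of the step come out with a -33.1 kcal/mol reaction energy at B3LYP/def2-SVP//B3LYP-D3(BJ)/def2-SVP in the gas phase, in electronic energy, between the separate, relaxed molecules of the two sides.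

Last one to write down: on those geometries again, the two ends of the step come out with a -41.9 kcal/mol reaction energy at PBE0-D3(BJ)/def2-TZVP//B3LYP-D3(BJ)/def2-SVP in the gas phase, in electronic energy, between the separate, relaxed molecules of the two sides. The saddle point comes out at a 6.5 kcal/mol barrier at PBE0-D3(BJ)/def2-TZVP//B3LYP-D3(BJ)/def2-SVP in the gas phase, in electronic energy, above the separated molecules. From B3LYP-D3(BJ)/def2-SVP to PBE0-D3(BJ)/def2-TZVP//B3LYP-D3(BJ)/def2-SVP the barrier, counted from the separated molecules, rises by 4.5 kcal/mol; both barriers are in electronic energy in the gas phase.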